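Two bonds have to be made in `CCOC(=O)[C:2]#[N+:1][O-:9].N#C[C:8]#[C:3]C#N>>CCOC(=O)[c:2]1[n:1][o:9][c:3](C#N)[c:8]1C#N`: C2-C8 and O9-C3. In `CCOC(=O)[C:2]#[N+:1][O-:9]` the ester group sits on C2, C2 is joined to N1 by a triple bond, and N1 carries O9 through a single bond. N1 bears a formal positive charge and O9 a formal negative one, so the chain C2, N1, O9 offers C2 and O9 as its two ends. In `N#C[C:8]#[C:3]C#N` C8 and C3 are joined by a triple bond, and each of these two carbons bears a cyano group. As drawn, the two ends of this alkyne carry the same group, and the labels alone tell C8 from C3. The step drawn here, read from left to right, is a 1,3-dipolar cycloaddition of a nitrile oxide to an alkyne.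

Joining C2 to C8 and O9 to C3 closes a ring: `CCOC(=O)[c:2]1[n:1][o:9][c:3](C#N)[c:8]1C#N` holds five ring atoms, namely C2, N1, O9, C3 and C8. The ester group stays on C2, and the two cyano groups stay on C3 and C8. In that ring C2-N1 and C8-C3 are no longer drawn as triple bonds, and N1-O9 is a ring bond. No atom leaves, and the formal charges on N1 and O9 are absent from the drawn product. What the drawing leaves open is the path between these structures: its height, the place of its transition state, and the distances between C2 and C8 and between O9 and C3 along it.

Two conventions apply from here on. Here the level is B3LYP-D3(BJ)/def2-SVP in the gas phase, energies are told in electronic energy and a barrier is measured from the complex of the two partners, save where something else is named. The bond orders are of Wiberg's kind, in the IAO basis and the charges are IAO charges.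

At which distances do C2 and C8, and O9 and C3, stand on the way towards the transition state? 25% into the stretch of the path in which the bonds change, the electronic energy at B3LYP-D3(BJ)/def2-SVP in the gas phase stands at 15.2 kcal/mol above the complex of the two partners; C2-C8 is 2.25 Å long (bond order 0.23), O9-C3 is 2.30 Å long (0.18). Where does the transition state lie? The transition state lies at 29% of the stretch of the path in which the bonds change. How high does it stand? The climb to the transition state comes out as a 15.3 kcal/mol barrier above the complex of the two partners, in electronic energy at B3LYP-D3(BJ)/def2-SVP in the gas phase. Beside it stands a 16.6 kcal/mol barrier above the complex of the two partners, in electronic energy at ωB97M-V/def2-TZVP//B3LYP-D3(BJ)/def2-SVP in the gas phase. How far have the bond changes come there? Judged by how far the bond changes have come at the transition state, 21% on average (under 40% early, over 60% late), the transition state is early; the per cent of the stretch says where it lies on the way, which is another measure. Along the path the bonds change in one stage.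

Which lengths and bond orders do C2-C8 and O9-C3 take further on in the stretch? 99% into the stretch of the path in which the bonds change, the electronic energy at B3LYP-D3(BJ)/def2-SVP in the gas phase stands at 52.4 kcal/mol below the complex of the two partners; C2-C8 is 1.50 Å long (bond order 1.14), O9-C3 is 1.45 Å long (1.05). The point at 99% of that stretch is not the path's end: its energy stands 14.7 kcal/mol above the minimum at the product end of the path. The step has a reaction energy that comes to -67.1 kcal/mol between the minima at the two ends of the path, in electronic energy at B3LYP-D3(BJ)/def2-SVP in the gas phase. B3LYP-D3(BJ)/def2-SVP puts this step's reaction energy too high: on the same geometries ωB97M-V/def2-TZVP gives -78.4 kcal/mol.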